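How far along its path does the saddle point of this step lie, and where does that put it among the steps of its class?

Let us start at the reactant end of the path, where every bond is still as drawn on the left of the reaction: `C/[N+:8]([CH2-:4])=[CH:7]/C#N.CC(=O)N[CH:6]=[CH2:1]>>CC(=O)N[C@H:6]1[C@@H:7](C#N)[N:8](C)[CH2:4][CH2:1]1`. The step drawn here, read from left to right, is a 1,3-dipolar cycloaddition of an azomethine ylide to an alkene.

Take the ylide `[CH2-:4]/[N+:8](C)=[CH:7]\C#N` atom by atom. Its three-atom core runs C4, N8, C7. C4 is a methylene end and carries the formal negative charge. N8 carries the formal positive charge and holds a methyl group as its third substituent. C7 is joined to N8 by the double bond as drawn, holds one hydrogen, and bears the cyano group, whose carbon is bonded directly to it. The two ends of this core are therefore different: one is a plain methylene carbon, the other a carbon with a cyano group on it.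

Now the alkene `[CH2:1]=[CH:6]NC(C)=O`. C1 is its terminal methylene carbon, with two hydrogens. C6 holds one hydrogen and the nitrogen of an acetamide group. That nitrogen keeps a hydrogen of its own and carries the acetyl group, which places a carbonyl carbon one nitrogen away from C6. Here too the two ends are different, one plain and one substituted.

Next, read across to the right side of the reaction. Two bonds form. C7-C6 is one new bond, joining the two substituted carbons. C4-C1 is the other new bond, joining the two plain carbons. C6-C1, drawn double in the alkene, drops to a single bond, and so does C7-N8, drawn double in the ylide. No bond breaks.

In the product `CC(=O)N[C@@H:6]1[CH2:1][CH2:4][N:8](C)[C@@H:7]1C#N` the five-membered ring runs C6, C7, N8, C4, C1. The product carries no formal charge on N8 or on C4. N8 holds its methyl group there, C7 its cyano group and C6 its acetamide nitrogen, while C4 and C1 are both ring methylene carbons. The cyano and acetamide groups stand on neighbouring ring carbons, and the product is drawn with a defined configuration at C6 and at C7. The transition state between these two ends has the exo shape.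

A bond's progress is the share made of its change in Wiberg bond order from end to end of the path; the energies, electronic, in the gas phase, at B3LYP-D3(BJ)/def2-SVP, count from the complex of the two partners. 5.8 kcal/mol is the barrier, -43.0 kcal/mol the reaction energy. The saddle point in numbers: C7-C6 2.78 Å (bond order 0.17) and C4-C1 2.20 Å (bond order 0.37). On the mean the two forming bonds have come 26% of their way at the saddle point; the 258 steps of its class computed alike show a median of 27%, eight of ten between 20% and 30%: this step lies inside that span. Of these steps the half with a reaction energy of -43.0 kcal/mol or under has its saddle points at a median of 26%, the other half at 27%: within a point of each other: in this class the two halves do not part; this step is of the more downhill half. Three classes, computed alike and ordered by their median reaction energies, each with that median and, behind it, the median of how far the bonds have come at its saddle points: this step's class, 258 steps: -43.0 kcal/mol, 27%; a transfer of two hydrogens from formic acid to a carbonyl group, drawn as one step, 66 steps: -17.7 kcal/mol, 42%; a four-electron ring opening of a 1-azetine, 284 steps: -6.2 kcal/mol, 46%. In this step's class the bonds have come within 7 points of the class's median in eight of ten or more of the steps: so much to allow for on a next step of the class. For steps of this kind the more reliable ωB97M-V/def2-TZVP puts the reaction energy about 9 kcal/mol lower than B3LYP-D3(BJ)/def2-SVP does, which would make it about -52 kcal/mol for this step. At ωB97M-V/def2-TZVP the median reaction energy for this step's class would be about -52 kcal/mol in place of -43.0 kcal/mol.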